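What would a forecaster think first on seeing these two structures? It would look for the group that moves from one end of the chain to the other. I put the step down: `C[C:1](=O)[O:7]/[CH:9]=[CH:3]\[CH:5]=[N:2]\c1cccc([N+](=O)[O-])c1>>C[C:1](=O)[N:2](c1cccc([N+](=O)[O-])c1)/[CH:5]=[CH:3]\[CH:9]=[O:7]`

As drawn, from left to right, this step is a 1,5-shift of an acyl group from oxygen to nitrogen.

I read the drawing and commit to it. C1 carries a methyl group and a carbonyl oxygen. On the left C1 is bonded to O7, and on the right it is bonded to N2. So N2-C1 forms and O7-C1 breaks. The chain O7, C9, C3, C5, N2 joins the two ends. C9-O7 rises to a double bond, and so does C5-C3. N2-C5 drops to a single bond, and so does C3-C9. N2 also carries an aryl ring with a nitro group.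

Now the forecast, in order. The forecaster pictured C1 as partly tetrahedral at the transition state. It expected the nitrogen lone pair to attack while O7 let go. Both changing bonds should be long, with neither dominating strongly. The forecaster reasoned that the nitro-bearing ring would draw on the lone pair and blunt its attack. It argued that the cost of breaking the carbon-oxygen bond would then be only partly repaid. O7 should be a reasonable leaving group, and that would help a little. The forecaster still concluded that the barrier would be raised. It expected a downhill step. The forecaster judged that this drive would be balanced against the poor nucleophile, and it concluded that the transition state should be central.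

That is the forecast. I turn to the calculation, and I take the geometry before any energy.

I start on the oxygen side, where the reactant has an O7-C1 distance of 1.39 Å at the reactant end of the path. The optimised structure at the top of the path has an O7-C1 distance of 1.62 Å at the transition state. The forecast of 1.80 Å for O7-C1 came out 0.18 Å too long.

I move to the nitrogen side and begin at the far end, which has an N2-C1 distance of 1.45 Å at the product end of the path. Then I step back along the path and reach an N2-C1 distance of 1.84 Å at the transition state. The forecast of 1.85 Å for N2-C1 came out 0.01 Å too long, which counts as a hit.

Lengths alone leave me unsure how far each bond has travelled, so I need bond orders. I fix their meaning: the charges are IAO charges and the bond orders are of Wiberg's kind, in the IAO basis, at B3LYP-D3(BJ)/def2-SVP. The two drawn bonds stand as N2-C1 with a bond order of 0.48 at the transition state and O7-C1 with a bond order of 0.60. Along the chain I read C5-C3 with a bond order of 1.29 and C9-O7 with a bond order of 1.33. Then come N2-C5 with a bond order of 1.56 and C3-C9 with a bond order of 1.48.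

Now I put those orders on a scale. N2-C1 stands at 48% of its change in bond order, and O7-C1 stands at 38% of its change in bond order. On average the two forming and breaking bonds stand at 43% of their change in bond order. The calculation also gives a synchronicity of 0.88 at the transition state. The blind forecast that the transition state would be central holds: the transition state is central.

That leaves the energies, and I need their convention: barriers are counted from the minimum at the reactant end of the path; unless something else is named they are given in electronic energy, in the gas phase, at ωB97M-V/def2-TZVP//B3LYP-D3(BJ)/def2-SVP.

For the whole step I write down a reaction energy of -2.1 kcal/mol in electronic energy between the minima at the two ends of the path at ωB97M-V/def2-TZVP//B3LYP-D3(BJ)/def2-SVP in the gas phase.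

Last comes the climb itself, and the calculation puts it at a barrier of 12.2 kcal/mol in electronic energy above the minimum at the reactant end of the path at ωB97M-V/def2-TZVP//B3LYP-D3(BJ)/def2-SVP in the gas phase. The blind forecast of 30.0 kcal/mol for the barrier in electronic energy above the minimum at the reactant end of the path at ωB97M-V/def2-TZVP//B3LYP-D3(BJ)/def2-SVP in the gas phase came out 17.8 kcal/mol too high.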